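`COc1cccc(/[N:8]=[CH:1]/[O:6][c:9]2ccccc2)c1`

Both members share one skeleton: N8 is double-bonded to C1, C1 bears one hydrogen and O6, and O6 carries a phenyl ring through its ring carbon C9. The two differ only in the aryl group on N8, a 3-methoxyphenyl ring in `COc1cccc(/[N:8]=[CH:1]/[O:6][c:9]2ccccc2)c1` and a 4-cyanophenyl ring in `N#Cc1ccc(/[N:8]=[CH:1]/[O:6][c:9]2ccccc2)cc1`. That group sits on N8, an atom that gains a bond in the step. The phenyl ring moves from O6 to N8: C9-N8 forms, C9-O6 breaks, O6-C1 rises to a double bond and C1-N8 drops to a single bond.

From the structures one would expect N8 to attack C9 as a nucleophile and O6 to leave. The forecaster reasoned that the outcome would depend on how the group on N8 changes the nucleophilicity of the nitrogen lone pair. A cyano group para to the nitrogen would pull electron density out of that lone pair and should make N8 a poorer nucleophile. A methoxy group meta to the nitrogen should act only weakly, since its donation would not reach the nitrogen directly. The forecaster assumed that the difference would come entirely from the nucleophile side. The forecaster expected the 3-methoxyphenyl member to have the lower barrier, and it expected a clear gap between the two barriers.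

Barriers are counted from the reactant at its lowest located minimum; unless something else is named they are given in electronic energy, in the gas phase, at ωB97M-V/def2-TZVP//B3LYP-D3(BJ)/def2-SVP. The blind forecast that the 3-methoxyphenyl member would have the lower barrier holds: the barrier in electronic energy above the reactant at its lowest located minimum at ωB97M-V/def2-TZVP//B3LYP-D3(BJ)/def2-SVP in the gas phase for the 4-cyanophenyl member, 46.9 kcal/mol, is higher than that for the 3-methoxyphenyl member, 44.4 kcal/mol. For the size of the difference, the blind forecast of 4.0 kcal/mol for the gap by which the 3-methoxyphenyl member would lie below the other, both barriers taken in electronic energy above the reactant at its lowest located minimum at ωB97M-V/def2-TZVP//B3LYP-D3(BJ)/def2-SVP in the gas phase, came out 1.5 kcal/mol too large, which counts as a hit. From one member to the other, the barrier in electronic energy above the reactant at its lowest located minimum at ωB97M-V/def2-TZVP//B3LYP-D3(BJ)/def2-SVP in the gas phase of the 4-cyanophenyl member lies 2.5 kcal/mol above that of the 3-methoxyphenyl member.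

Bond orders are Wiberg bond orders in the IAO basis, at B3LYP-D3(BJ)/def2-SVP. The varied group stands on N8. The next bond to ask about is C9-N8. The optimised structures have C9-N8 at 1.90 Å at the transition state of the 3-methoxyphenyl member and C9-N8 at 1.93 Å at the transition state of the 4-cyanophenyl member. The other bond at C9 is C9-O6. C9-O6 at the transition state of the 4-cyanophenyl member, 1.82 Å, is longer than that bond at the transition state of the 3-methoxyphenyl member, 1.78 Å. How far has each bond come within its own member? C9-O6 and C9-N8 are about equally far along at the transition state of the 3-methoxyphenyl member, and C9-O6 and C9-N8 are about equally far along at the transition state of the 4-cyanophenyl member. Set side by side, the two members are about the same in the share of its change in bond order that C9-N8 has made and the share of its change in bond order that C9-O6 has made, all at the transition state. As for the place of the saddle point on the path, the transition state is central in both members.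

The step ends at the products `COc1cccc([N:8]([CH:1]=[O:6])[c:9]2ccccc2)c1` and `N#Cc1ccc([N:8]([CH:1]=[O:6])[c:9]2ccccc2)cc1`, in which N8 carries both aryl rings and C1 is double-bonded to O6. The reaction energy in electronic energy between the separate, relaxed molecules of the two sides at ωB97M-V/def2-TZVP//B3LYP-D3(BJ)/def2-SVP in the gas phase for the 4-cyanophenyl member, -16.0 kcal/mol, is higher than that for the 3-methoxyphenyl member, -17.8 kcal/mol. One further pair of barriers closes the comparison. The barrier in electronic energy above the reactant at its lowest located minimum at B3LYP-D3(BJ)/def2-SVP in the gas phase for the 3-methoxyphenyl member, 44.1 kcal/mol, and that for the 4-cyanophenyl member, 45.0 kcal/mol, are about the same.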